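Bonds to make and break in `N[C:5](=O)[NH:2][CH2:4][O:9]O>>[NH:2]=[CH2:4].N[C:5](=O)[O:9]O`: C5-O9 forms, N2-C5 breaks, C4-O9 breaks. C4-N2 rises to a double bond.

Reading the drawing: the reactant `N[C:5](=O)[NH:2][CH2:4][O:9]O` is an open chain, with the carbonyl carbon C5 joined to N2, N2 joined to the methylene carbon C4, and C4 joined to O9, which carries the terminal oxygen. Note for later: O9 has to leave C4 and end up on C5, and the chain splits at N2 in the same step. Out come two molecules: `[CH2:4]=[NH:2]`, holding N2 and C4, and `N[C:5](=O)[O:9]O`, holding C5 and O9 with its terminal oxygen. C5 keeps its amino group and its carbonyl oxygen.

At the saddle point C4, N2, C5 and O9 form a ring of four atoms. The saddle point and the minima on both sides were optimised at B3LYP-D3(BJ)/def2-SVP; each further level in these notes is a single point on those geometries.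

Open questions. How high does the saddle point stand above the reactant end? What reaction energy goes with it? And how far apart do the numbers come out from one level to the next?

What follows is electronic energy at B3LYP-D3(BJ)/def2-SVP in the gas phase wherever nothing else is named, with each barrier counted from the minimum at the reactant end of the path. For the step itself the calculation finds a 65.8 kcal/mol barrier in electronic energy above the minimum at the reactant end of the path at B3LYP-D3(BJ)/def2-SVP in the gas phase. Alongside that barrier comes a reaction energy in electronic energy between the minima at the two ends of the path at B3LYP-D3(BJ)/def2-SVP in the gas phase that comes to 14.1 kcal/mol.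

Now level by level, one functional after another. The first single point yields a 66.3 kcal/mol barrier in electronic energy above the minimum at the reactant end of the path at B3LYP/def2-SVP//B3LYP-D3(BJ)/def2-SVP in the gas phase. Beside it stands a reaction energy in electronic energy between the minima at the two ends of the path at B3LYP/def2-SVP//B3LYP-D3(BJ)/def2-SVP in the gas phase that comes to 12.4 kcal/mol. Set against B3LYP-D3(BJ)/def2-SVP, B3LYP/def2-SVP//B3LYP-D3(BJ)/def2-SVP moves the barrier, counted from the minimum at the reactant end of the path, by 0.4 kcal/mol, which counts as about the same, both in electronic energy in the gas phase.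

The next single point delivers a 73.1 kcal/mol barrier in electronic energy above the minimum at the reactant end of the path at M06-2X/def2-TZVP//B3LYP-D3(BJ)/def2-SVP in the gas phase. Its partner is a reaction energy in electronic energy between the minima at the two ends of the path at M06-2X/def2-TZVP//B3LYP-D3(BJ)/def2-SVP in the gas phase that comes to 16.2 kcal/mol. Set against B3LYP-D3(BJ)/def2-SVP, M06-2X/def2-TZVP//B3LYP-D3(BJ)/def2-SVP raises the barrier, counted from the minimum at the reactant end of the path, by 7.3 kcal/mol, both in electronic energy in the gas phase.

The last single point arrives at a 69.8 kcal/mol barrier in electronic energy above the minimum at the reactant end of the path at ωB97M-V/def2-TZVP//B3LYP-D3(BJ)/def2-SVP in the gas phase. With it goes a reaction energy in electronic energy between the minima at the two ends of the path at ωB97M-V/def2-TZVP//B3LYP-D3(BJ)/def2-SVP in the gas phase that comes to 14.1 kcal/mol. Set against B3LYP-D3(BJ)/def2-SVP, ωB97M-V/def2-TZVP//B3LYP-D3(BJ)/def2-SVP raises the barrier, counted from the minimum at the reactant end of the path, by 4.0 kcal/mol, both in electronic energy in the gas phase.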